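`FC(F)(F)c1ccc([N:7]=[N+:5]=[N-:1])cc1.CO/[CH:9]=[CH:8]/C`

Five atoms make up the ring in which the bonds change: N1, N5 and N7 of the azide, C8 and C9 of the alkene. The azide is `FC(F)(F)c1ccc([N:7]=[N+:5]=[N-:1])cc1`. In it N7 carries the aryl ring with its trifluoromethyl group, N5 is the central nitrogen with the formal positive charge, and N1 is the terminal nitrogen with the formal negative charge. The alkene is `CO/[CH:9]=[CH:8]/C`. Here C9 bears the methoxy group and C8 bears the methyl group.

The product is `CO[C@@H:9]1[N:7](c2ccc(C(F)(F)F)cc2)[N:5]=[N:1][C@H:8]1C`, a five-membered ring. Reading it against the two partners gives the bookkeeping. N7-C9 forms, and N1-C8 forms. C9-C8 drops to a single bond, and so does N7-N5. The whole change is `FC(F)(F)c1ccc([N:7]=[N+:5]=[N-:1])cc1.CO/[CH:9]=[CH:8]/C>>CO[C@@H:9]1[N:7](c2ccc(C(F)(F)F)cc2)[N:5]=[N:1][C@H:8]1C`.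

The two new bonds join unlike ends. One links the aryl-bearing nitrogen to the methoxy-bearing carbon, the other links the terminal nitrogen to the methyl-bearing carbon. Three questions are open. Do the two bonds change together or one after the other? Where on the path does the transition state lie? How high is the barrier?

Two conventions are needed for the walk along the path. For the energies, barriers are counted from the complex of the two partners; unless something else is named they are given in electronic energy, in the gas phase, at B3LYP-D3(BJ)/def2-SVP. For the bonds, bond orders are Wiberg bond orders in the IAO basis.

Where do the two pairs of atoms stand near the reactant end of the stretch? The things to look at are the two gaps, nitrogen to carbon, at either end of the azide. In the calculation, at 3% of the stretch of the path in which the bonds change the electronic energy at B3LYP-D3(BJ)/def2-SVP in the gas phase is 12.5 kcal/mol above the complex of the two partners, with N7-C9 at 2.56 Å (bond order 0.05), N1-C8 at 2.57 Å (0.07).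

The next thing to look for is the top of the profile, and its place among the bond changes. The computed profile shows that the transition state comes at 36% of the stretch of the path in which the bonds change. As for its character, judged by how far the bond changes have come, the transition state is early.

How high is that top? The path itself has a barrier in electronic energy above the complex of the two partners at B3LYP-D3(BJ)/def2-SVP in the gas phase that comes to 19.0 kcal/mol. A single-point energy on the same geometries gives a barrier in electronic energy above the complex of the two partners at ωB97M-V/def2-TZVP//B3LYP-D3(BJ)/def2-SVP in the gas phase that comes to 24.0 kcal/mol.

Beyond the top the ring is closing, and the same two contacts are the ones to watch, now on the product side of the path. There, at 76% of the stretch of the path in which the bonds change the electronic energy at B3LYP-D3(BJ)/def2-SVP in the gas phase is 3.8 kcal/mol above the complex of the two partners, with N7-C9 at 1.92 Å (bond order 0.61), N1-C8 at 1.52 Å (0.93).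

Does the path hold a resting place between the two closures? According to the calculation, the path has a single stage.

That leaves the question of sequence between the bond at the methoxy-bearing carbon and the bond at the methyl-bearing carbon. Each bond can be timed by the place where it is midway through its own change. For one of them, N1-C8 reaches half of its change at 41% of the stretch of the path in which the bonds change. For the other, N7-C9 reaches half of its change at 63% of that stretch. On the sequence as a whole, along the path N7-C9 lags behind N1-C8.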